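`CN(C)C(=O)[c:3]1[c:4]([O:8][CH2:1][CH:11]=[CH2:7])cc[cH:2][cH:9]1`

A synthetic chemist starts with what hangs on the ring. C3 carries the dimethylamide group and has no hydrogen. Its neighbour C4 carries the ether oxygen O8, and O8 holds the allyl chain through C1, with C11 in the middle and the methylene end C7 at the far side of the chain. The other ring neighbour of C3 is C9, a ring carbon with one hydrogen. The step as drawn is `CN(C)C(=O)[c:3]1[c:4]([O:8][CH2:1][CH:11]=[CH2:7])cc[cH:2][cH:9]1>>CN(C)C(=O)[C@:3]1([CH2:7][CH:11]=[CH2:1])[C:4](=[O:8])C=C[CH:2]=[CH:9]1`.

The step drawn here, read from left to right, is a Claisen-type [3,3]-sigmatropic rearrangement of an allyl vinyl or allyl aryl ether, sulfide or amine.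

The drawing has C3-C7 forming and O8-C1 breaking. C3 ends up with four carbon neighbours: the amide carbon, C4, C9 and C7. C4-O8 rises to a double bond and C1-C11 rises to a double bond, while C11-C7 drops to a single bond. The carbon ring keeps its six members.

From these structures the forecaster reasoned that the amide group on C3 would block any return to a benzene ring. It reasoned that the step would be uphill for that reason. The forecaster concluded that the transition state would be central, neither reactant-like nor product-like. The forecaster pictured a single transition state with no intermediate. The forecaster reasoned that O8-C1 would break ahead of the formation of C3-C7, since O8 could take up partial negative charge. The forecaster thought that the boat arrangement of O8, C4, C3, C7, C11 and C1 would cost extra energy. It reasoned that a new quaternary centre next to the dimethylamide group would raise the barrier further.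

Now to the calculation. The level is B3LYP-D3(BJ)/def2-SVP in the gas phase, the energies are given in electronic energy and a barrier is counted from the minimum at the reactant end of the path, unless something else is named. The transition state computed for this step is a boat. Bond orders are Wiberg bond orders in the IAO basis.

The two bonds to watch are C3-C7 and O8-C1. 3% into the stretch of the path in which the bonds change, the electronic energy at B3LYP-D3(BJ)/def2-SVP in the gas phase stands at 14.1 kcal/mol above the minimum at the reactant end of the path; C3-C7 is 2.76 Å long (bond order 0.02), O8-C1 is 1.59 Å long (0.81).

Where does the transition state lie? The transition state is reached at 57% of the stretch of the path in which the bonds change. Here again the eye goes to C3-C7 and O8-C1. 57% into the stretch of the path in which the bonds change, the electronic energy at B3LYP-D3(BJ)/def2-SVP in the gas phase stands at 34.7 kcal/mol above the minimum at the reactant end of the path; C3-C7 is 2.31 Å long (bond order 0.31), O8-C1 is 2.33 Å long (0.19). The blind forecast that the transition state would be central holds: the two forming and breaking bonds have made 57% of their change in bond order at the transition state, on average: by that measure (under 40% early, over 60% late) it is central; where it lies on the way, in per cent of the stretch, is another measure.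

How high is that saddle point? The calculation gives a 42.0 kcal/mol barrier at ωB97M-V/def2-TZVP//B3LYP-D3(BJ)/def2-SVP in the gas phase, in electronic energy, above the minimum at the reactant end of the path. Along the path itself the climb comes to a 34.7 kcal/mol barrier at B3LYP-D3(BJ)/def2-SVP in the gas phase, in electronic energy, above the minimum at the reactant end of the path. The blind forecast of 36.0 kcal/mol for the barrier in electronic energy above the minimum at the reactant end of the path at B3LYP-D3(BJ)/def2-SVP in the gas phase came out 1.3 kcal/mol too high, which counts as a hit.

How many stages does the path run through? The blind forecast that the path would run in one stage holds: the path has a single stage.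

Do the two bonds change together or one after the other? The forecast that O8-C1 would change before C3-C7 along the path holds: along the path O8-C1 changes before C3-C7. O8-C1 reaches half of its change at 32% of the stretch of the path in which the bonds change, and C3-C7 reaches half of its change at 69% of that stretch.

Back to C3-C7 and O8-C1 at the close of the stretch. 100% into the stretch of the path in which the bonds change, the electronic energy at B3LYP-D3(BJ)/def2-SVP in the gas phase stands at 22.9 kcal/mol above the minimum at the reactant end of the path; C3-C7 is 1.70 Å long (bond order 0.83), O8-C1 is 2.67 Å long (0.02). At 100% of that stretch the path is not yet at its end: the energy there lies 9.5 kcal/mol above the minimum at the product end of the path. The step as a whole has a reaction energy of 13.4 kcal/mol at B3LYP-D3(BJ)/def2-SVP in the gas phase, in electronic energy, between the minima at the two ends of the path.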